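`C=C1O[CH:1]1[OH:7].O=[C:9]=[NH:8]`

Which bonds have to be made and broken among C1, O7, H1, H7, C9 and N8? You can read them off the reaction as drawn: `C=C1O[CH:1]1[OH:7].O=[C:9]=[NH:8]>>C=C1O[C:1]1=[O:7].O=[CH:9][NH2:8]`. The class of this step gathers steps that start from two molecules, drawn from a public data set and recomputed alike, in each of which, as here, a carbon-hydrogen bond forms, a hydrogen-nitrogen bond forms, a carbon-hydrogen bond breaks, a hydrogen-oxygen bond breaks, a carbon-oxygen single bond becomes a double bond and a carbon-nitrogen double bond becomes a single bond. For the class it counts which bonds change and which of them share an atom, nothing else in the molecules; no member has more than 8 non-hydrogen atoms.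

What does each molecule bring? One is a three-membered ring of two carbons and one oxygen. C1 is one of the ring carbons, and the other ring carbon bears an exocyclic methylene group. C1 carries H1 and a hydroxyl group, O7 with H7 on it. The partner is isocyanic acid: C9 stands between N8 and a terminal oxygen, with a double bond to each, and N8 carries one hydrogen of its own.

Where does each hydrogen go? C1-H1 breaks and C9-H1 forms, which hands H1 to the carbon of the partner. O7-H7 breaks and N8-H7 forms, which hands H7 to the nitrogen. Between the heavy atoms, C1-O7 rises to a double bond and C9-N8 drops to a single bond. At the saddle point, the reacting atoms form a ring of six atoms.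

What is new at the end? C1 now bears O7 as a carbonyl oxygen, and beside that ring stands formamide, with C9 bearing the former H1 and N8 bearing the former H7 and its own hydrogen.

On geometries from B3LYP-D3(BJ)/def2-SVP throughout: electronic energies in the gas phase, with barriers from the separated molecules. The barrier of this step: 44.7 kcal/mol at M06-2X/def2-TZVP; 43.6 kcal/mol at ωB97M-V/def2-TZVP; the move, -1.1 kcal/mol. Over 31 steps of the class, computed alike, that change has a median of 0.0 kcal/mol; its middle eight tenths run from -1.0 kcal/mol to +0.5 kcal/mol: this step lies under the lower end of that span. The class's median move is small, 0.0 kcal/mol, so it is the allowance that counts; what carries over to a next step computed alike is the barrier at M06-2X/def2-TZVP plus the class's median, with an allowance of 1.0 kcal/mol, as an estimate of the barrier at ωB97M-V/def2-TZVP: the sum lay that near in eight of ten or more of the steps counted. With nothing added this step's barriers at M06-2X/def2-TZVP and at ωB97M-V/def2-TZVP lie 1.1 kcal/mol apart; the sum with the median, 44.7 kcal/mol, is 1.1 kcal/mol off, outside the allowance. The 31 steps counted include this step.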